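The ring in which the bonds change has five atoms at the saddle point of the reaction `CC[C:9]#[N+:7][O-:5].O=C/[CH:2]=[CH:3]/Cl>>CC[C:9]1=[N:7][O:5][C@H:2](C=O)[C@H:3]1Cl`: C9, N7 and O5 from one partner, C2 and C3 from the other. The nitrile oxide `CC[C:9]#[N+:7][O-:5]` carries an ethyl group on C9, a triple bond from C9 to N7 and a single bond from N7 to O5, with a formal positive charge on N7 and a formal negative charge on O5. Its partner `O=C/[CH:2]=[CH:3]/Cl` is an alkene with two different ends: C2 bears a formyl group, C3 bears a chlorine atom, and each of the two carbons bears one hydrogen. The chain of C9, N7 and O5 ends at C9 and at O5, and the alkene offers C2 and C3, so a ring closes through these atoms. The product `CC[C:9]1=[N:7][O:5][C@H:2](C=O)[C@H:3]1Cl` tells which end meets which carbon. C9-C3 forms and joins the carbon with the ethyl group to the carbon with the chlorine atom. O5-C2 forms in the same step and joins the oxygen to the carbon with the formyl group. Every carbon of the new ring has four bonds as drawn, so C9-N7 drops to a double bond and C3-C2 drops to a single bond. The formal charges on N7 and O5 are absent from the product as drawn. The ethyl group, the formyl group and the chlorine atom stay on the carbons that bore them. C2 and C3 are stereocentres in the product as drawn, and they are neighbours in its ring. That ring runs C9, N7, O5, C2, C3 and back to C9: an isoxazoline. In the transition state of this step, the formyl group's C=O is s-cis to the reacting C3-C2 double bond.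

Each number in a solvent rests on single points at the gas-phase geometries, in electronic energy at B3LYP-D3(BJ)/def2-SVP, and is set against the gas phase; the barrier is counted from the complex of the two partners; up to 0.5 kcal/mol counts as about the same. The calculation gives this step a barrier of 13.1 kcal/mol in the gas phase. The conductor-like model raises the barrier by 0.9 kcal/mol in acetonitrile and raises it by 0.4 kcal/mol in toluene: the second counts as about the same as in the gas phase. SMD raises the barrier by 0.7 kcal/mol in acetonitrile and raises it by 0.7 kcal/mol in toluene. The conductor-like model and SMD lie within 0.5 kcal/mol of each other in the barrier, for each solvent. By charge is meant the IAO charge. The labelled atoms are C9, N7 and O5 of the nitrile oxide and C2 and C3 of the alkene, the five atoms of the product's ring as drawn: C9-C3 and O5-C2 are the new bonds at them, C9-N7 drops to a double bond and C3-C2 drops to a single bond. At the transition state the labelled atoms bear 0.11 e less charge, signs aside, than at the reactant end of the path. Take 100 steps computed alike whose labelled atoms bear over 0.10 e less charge, signs aside, at the transition state: acetonitrile in the conductor-like model lowers the barrier in 31 of them, leaves it about the same in 36 and raises it in 33; this step is among the 33 with the higher barrier; in SMD acetonitrile raises this step's barrier.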